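The bonds to be made in `C[C:7](C)=[C:9]=O.CCC(C)=[C:8]=[O:1]>>CC/C(C)=[C:8]1/[C:7](C)(C)[C:9](=O)[O:1]1` are C7-C8 and C9-O1. In the same step C7-C9 drops to a single bond and C8-O1 drops to a single bond. As drawn, from left to right, this step is a [2+2] cycloaddition of two ketenes to a 4-alkylidene beta-lactone (the diketene type). In `C[C:7](C)=[C:9]=O`, C7 carries two methyl groups and is double-bonded to C9, which is double-bonded to oxygen. In `CCC(C)=[C:8]=[O:1]`, C8 is double-bonded to O1 and to the carbon that carries the methyl and ethyl groups. The double bond to that carbon stays at C8 in `CC/C(C)=C1\OC(=O)C1(C)C`. This product is drawn with a four-membered ring.

How high is the barrier of this one saddle point? From which starting point is it counted, and what becomes of the number when the level of theory or the medium is changed?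

For what comes, energies are given in electronic energy at ωB97M-V/def2-TZVP//B3LYP-D3(BJ)/def2-SVP in the gas phase, unless something else is named, and a barrier is counted from the separated molecules. For the step as drawn, the calculation gives a 23.1 kcal/mol barrier in electronic energy above the separated molecules at ωB97M-V/def2-TZVP//B3LYP-D3(BJ)/def2-SVP in the gas phase. What does a second starting point give? The same saddle point has a 27.3 kcal/mol barrier in electronic energy above the complex of the two partners at ωB97M-V/def2-TZVP//B3LYP-D3(BJ)/def2-SVP in the gas phase.

How far apart do the two zeros lie? The level that produced the structures gives a 21.2 kcal/mol barrier in electronic energy above the separated molecules at B3LYP-D3(BJ)/def2-SVP in the gas phase. There, counted from the complex of the two partners the barrier in electronic energy at B3LYP-D3(BJ)/def2-SVP in the gas phase is 6.2 kcal/mol higher than counted from the separated molecules. The depth of the complex is no sharp number here: in a double-zeta basis close partners borrow each other's basis functions, and that lowers both the complex and the transition state by a few kcal/mol against the separated molecules.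

Next comes the electronic method itself, with the atoms left where they are. Keeping the structures of the saddle point and of the minima on both sides as B3LYP-D3(BJ)/def2-SVP gave them, the barrier in electronic energy above the separated molecules in the gas phase is 21.2 kcal/mol at B3LYP-D3(BJ)/def2-SVP, 27.8 kcal/mol at B3LYP/6-31G(d), 24.1 kcal/mol at M06-2X/def2-TZVP and 23.1 kcal/mol at ωB97M-V/def2-TZVP. Two of these departures from the level of the geometries can be stated as shifts. Going from B3LYP-D3(BJ)/def2-SVP to B3LYP/6-31G(d)//B3LYP-D3(BJ)/def2-SVP, in electronic energy in the gas phase, raises the barrier, counted from the separated molecules, by 6.6 kcal/mol. In the same way, going from B3LYP-D3(BJ)/def2-SVP to M06-2X/def2-TZVP//B3LYP-D3(BJ)/def2-SVP, in electronic energy in the gas phase, raises the barrier, counted from the separated molecules, by 2.9 kcal/mol.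

How far does the medium move the barrier? The calculation treats two solvents as continua, each with two models. For the first solvent, going from the gas phase to a conductor-like polarizable continuum model of acetonitrile at B3LYP-D3(BJ)/def2-SVP, in electronic energy, lowers the barrier, counted from the separated molecules, by 4.7 kcal/mol. With its second model, going from the gas phase to the SMD (solvation model based on density) continuum model of acetonitrile at B3LYP-D3(BJ)/def2-SVP, in electronic energy, lowers the barrier, counted from the separated molecules, by 4.3 kcal/mol. Turning to the other solvent, going from the gas phase to a conductor-like polarizable continuum model of toluene at B3LYP-D3(BJ)/def2-SVP, in electronic energy, lowers the barrier, counted from the separated molecules, by 2.4 kcal/mol. With the second model of that solvent, going from the gas phase to the SMD (solvation model based on density) continuum model of toluene at B3LYP-D3(BJ)/def2-SVP, in electronic energy, lowers the barrier, counted from the separated molecules, by 1.1 kcal/mol.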